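How high is the climb in `C[N:1](C)CC1CC1.C#C[CH2:6][Br:4]>>C#C[CH2:6][N+:1](C)(C)CC1CC1.[Br-:4]`, and what does the top of the path look like?

Seeing the two structures, the forecaster thought that the cyclopropylmethyl arm on N1 would do little to slow the attack. Let us read the drawn molecules ourselves and see what that thought starts from. N1 carries two methyl groups and that arm, which is a methylene group linked to a ring of three carbons. C6 is a methylene carbon bonded to Br4 on one side and to an alkyne carbon on the other. N1-C6 forms and C6-Br4 breaks, so the nitrogen ends with four carbon neighbours and a formal positive charge, while the bromine leaves as bromide.

The step drawn here, read from left to right, is a Menshutkin reaction (an amine with an alkyl halide).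

Partner A is `C[N:1](C)CC1CC1`, which bears N1, and partner B is `C#C[CH2:6][Br:4]`, which bears Br4 and C6.

Back to the reasoning from the structures alone. The forecaster judged that C6 would be activated by the neighbouring triple bond and would stay open to attack. Bromide was expected to leave readily. The forecaster concluded that the climb should come out somewhat below that of a plain primary bromide. For the geometry, the forecaster expected C6-Br4 to be clearly stretched at the top of the path. It also expected N1-C6 to stay well longer than its final length. The forecaster reasoned that charge separation would still be incomplete at that point. The solvent was expected to stabilise the later part of the path. The forecaster concluded that the transition state would be central, with making and breaking balanced.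

Now let us go through the calculation patiently, one item at a time, and begin with the course of the path.

Along the path the bonds change in one stage.

Lengths are the easiest thing to picture, so we take them next. For the bond being made, the optimised structures have N1-C6 measuring 1.52 Å at the product end of the path and N1-C6 measuring 2.36 Å at the transition state. The forecast of 2.10 Å for N1-C6 is 0.26 Å shorter than the calculated value.

Now look at the other side of C6. The bond to bromine begins with C6-Br4 measuring 2.02 Å at the reactant end of the path, and then comes C6-Br4 measuring 2.40 Å at the transition state. The forecast of 2.42 Å for C6-Br4 is 0.02 Å longer than the calculated value and counts as a hit.

The three atoms at the centre of the event form an angle N1-C6-Br4 of 165° at the transition state.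

Lengths alone leave open where on the path the top stands, so we need a second measure. The charges are IAO charges and the bond orders are of Wiberg's kind, in the IAO basis, at B3LYP-D3(BJ)/ma-def2-SVP (with p functions on hydrogen). The two changing bonds stand at an N1-C6 bond order of 0.24 at the transition state and a C6-Br4 bond order of 0.53. N1-C6 has made 24% of its change in bond order, and C6-Br4 has made 42% of its change in bond order. The two forming and breaking bonds have made 33% of their change in bond order on average, and the calculation adds a synchronicity of 0.73 at the transition state. The blind forecast that the transition state would be central does not hold: the transition state is early.

Next, follow the electrons, atom by atom. The nitrogen shows a charge of -0.24 e on N1 at the reactant end of the path and a charge of -0.14 e on N1 at the transition state. The carbon under attack shows a charge of -0.25 e on C6 at the reactant end of the path and a charge of -0.15 e on C6 at the transition state. The bromine shows a charge of -0.14 e on Br4 at the reactant end of the path and a charge of -0.51 e on Br4 at the transition state. Counted by whole molecules, partner A has given up 0.26 e of charge at the transition state, and partner B has taken up 0.26 e of charge at the transition state.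

The frontier orbitals of the two partners are worth a glance here. The gap from the HOMO of partner A to the LUMO of partner B at B3LYP-D3(BJ)/ma-def2-SVP (with p functions on hydrogen), 4.3 eV, is smaller than the gap from the HOMO of partner B to the LUMO of partner A at B3LYP-D3(BJ)/ma-def2-SVP (with p functions on hydrogen), 8.1 eV.

That leaves the energies, which we have kept for the end of the walk. What follows is free energy (harmonic, 1 atm) at ωB97M-V/def2-TZVP on geometries from B3LYP-D3(BJ)/ma-def2-SVP (with p functions on hydrogen) in a conductor-like polarizable continuum model of acetonitrile wherever nothing else is named, with each barrier counted from the complex of the two partners; the geometries were optimised in that medium too.

Bending each partner into the shape it has at the top is one part of the cost, and here the electronic distortion energy of partner B at B3LYP-D3(BJ)/ma-def2-SVP (with p functions on hydrogen) in a conductor-like polarizable continuum model of acetonitrile, 12.4 kcal/mol, is larger than that of partner A, 0.9 kcal/mol. Set against that cost stands an electronic interaction energy of -11.7 kcal/mol between the two distorted partners at the transition state at B3LYP-D3(BJ)/ma-def2-SVP (with p functions on hydrogen) in a conductor-like polarizable continuum model of acetonitrile.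

Over the whole step the calculation has a reaction energy in free energy (harmonic, 1 atm) between the minima at the two ends of the path at ωB97M-V/def2-TZVP//B3LYP-D3(BJ)/ma-def2-SVP (with p functions on hydrogen) in a conductor-like polarizable continuum model of acetonitrile that comes to -23.9 kcal/mol.

And so to your question about the climb, for which the computed value is a 14.0 kcal/mol barrier in free energy (harmonic, 1 atm) above the complex of the two partners at ωB97M-V/def2-TZVP//B3LYP-D3(BJ)/ma-def2-SVP (with p functions on hydrogen) in a conductor-like polarizable continuum model of acetonitrile. The blind forecast of 20.0 kcal/mol for the barrier in free energy (harmonic, 1 atm) above the complex of the two partners at ωB97M-V/def2-TZVP//B3LYP-D3(BJ)/ma-def2-SVP (with p functions on hydrogen) in a conductor-like polarizable continuum model of acetonitrile lies 6.0 kcal/mol over the calculated value.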